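Let us begin with what the forecaster could see and what it could not. It could see the structures, the bonds that change, the level and the medium; it could see no number of the calculation. We put that same reaction on the board: `[H]/[O+]=[CH:9]/[NH:7]/[CH:3]=C(/[O-])C[CH3:8]>>O=C1C[CH2:8][CH:9](O)[NH:7][CH2:3]1`. On the left stands an open chain with two formal charges: a positive oxygen doubly bonded to C9, and a negative oxygen on the carbon that is doubly bonded to C3. N7 links C9 to C3. From the carbon with the negative oxygen runs a two-carbon arm, and C8 is the terminal carbon of that arm, carrying H8. On the right stands a neutral six-membered ring with a carbonyl group and with a hydroxyl group on a ring carbon next to the nitrogen. Reading across, we see C9-C8 form and close the ring, C3-H8 form, and C8-H8 break, in the same step.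

What would one make of this from the structures alone? The forecaster reasoned that C9 would be the electrophilic end and that C3 would accept the hydrogen. It reasoned that the loss of the charge separation would give a very large driving force. The forecaster thought that this driving force should lower the barrier. It argued that the long, bent route of the hydrogen from C8 to C3 would work against that. The forecaster expected this route to keep the barrier from collapsing, and it guessed a figure for the climb. At the transition state C8-H8 should be stretched and still unbroken. C9-C8 should still be long, since partial bonding would be enough before the charge starts to neutralise. The forecaster guessed a distance for each of these two bonds. The forecaster judged that the driving force and the motion of the hydrogen would balance in a central transition state.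

Now we open the calculation. We take the bond that breaks, and the calculation has C8-H8 at 1.10 Å at the reactant end of the path and C8-H8 at 1.53 Å at the transition state. The forecast of 1.35 Å for C8-H8 was 0.18 Å too short. The ring-closing bond is the other distance on the board, with C9-C8 at 1.55 Å at the product end of the path and C9-C8 at 2.61 Å at the transition state. For that separation, the forecast of 2.15 Å for C9-C8 was 0.46 Å too short. The new partner of the hydrogen is C3, and the optimised structures carry C3-H8 at 1.31 Å and C3-H8 at 1.11 Å at the product end of the path.

What moves as the structure crosses the saddle? The transition state has a single imaginary frequency of 1253i cm-1. In that mode C8-H8 makes up 60% of the stretching of the three forming and breaking bonds in the imaginary mode, and C3-H8 makes up 40% of the stretching of the three forming and breaking bonds in the imaginary mode. C9-C8 makes up 0% of the stretching of the three forming and breaking bonds in the imaginary mode.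

Next we want bond orders and charges, and a convention comes with them: charges are IAO charges and bond orders are Wiberg bond orders in the IAO basis, at B3LYP-D3(BJ)/def2-SVP. At the transition state we write down a bond order of 0.55 for C3-H8 at the transition state, a bond order of 0.39 for C8-H8 and a bond order of 0.29 for C9-C8. For the link between C9 and N7 the board gets a bond order of 1.35 for C9-N7. Now the two ends of the breaking bond. The calculation has C8 with a charge of -0.38 e at the reactant end of the path and C8 with a charge of -0.49 e at the transition state. Beside these we note H8 with a charge of 0.11 e at the reactant end of the path and H8 with a charge of 0.14 e at the transition state.

How far has each bond travelled on its way? C8-H8 has covered 60% of the way to its product bond order, and C3-H8 has covered 60% of the way to its product bond order. For the ring-closing bond, C9-C8 has covered 29% of the way to its product bond order. At the transition state, C9-C8 is less advanced than C3-H8. On average the three forming and breaking bonds stand at 50% of their change in bond order at the transition state. As to the place of the saddle on the path, the blind forecast that the transition state would be central holds: the saddle point is central. The path has a single stage.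

What remains is the energy, and we fix the convention for it: unless something else is named, an energy here is an electronic energy at ωB97M-V/def2-TZVP on geometries from B3LYP-D3(BJ)/def2-SVP in the gas phase, and a barrier is counted from the minimum at the reactant end of the path. For the step as a whole we have a reaction energy in electronic energy between the minima at the two ends of the path at ωB97M-V/def2-TZVP//B3LYP-D3(BJ)/def2-SVP in the gas phase that comes to -45.8 kcal/mol. We turn to the climb in the calculation: with the saddle point and the minima on both sides kept as optimised at B3LYP-D3(BJ)/def2-SVP, the barrier in electronic energy above the minimum at the reactant end of the path in the gas phase comes to 47.9 kcal/mol at B3LYP-D3(BJ)/def2-SVP, 49.2 kcal/mol at M06-2X/def2-TZVP and 46.2 kcal/mol at ωB97M-V/def2-TZVP. The blind forecast of 15.0 kcal/mol for the barrier in electronic energy above the minimum at the reactant end of the path at ωB97M-V/def2-TZVP//B3LYP-D3(BJ)/def2-SVP in the gas phase was 31.2 kcal/mol too low.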